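Groups at the reacting atoms in `[CH:2]#[N+:1][CH2-:7].CO[C:8]#[C:9]C>>CO[C:8]1=[C:9](C)[CH:2]=[N:1][CH2:7]1`: in `[CH:2]#[N+:1][CH2-:7]`, C2 bears one hydrogen and a triple bond to the positively charged N1, and N1 carries C7, a methylene end with the formal negative charge; in `CO[C:8]#[C:9]C`, C8 bears a methoxy group and C9 a methyl group. The step drawn here, read from left to right, is a 1,3-dipolar cycloaddition of a nitrile ylide to an alkyne. Two bonds form, C2-C9 and C7-C8: they join the hydrogen-bearing end of the ylide to the methyl-bearing alkyne carbon, and its methylene end to the methoxy-bearing one. New in `CO[C:8]1=[C:9](C)[CH:2]=[N:1][CH2:7]1` is a five-membered ring of C2, N1, C7, C8 and C9, with formal charges gone. C9-C8, triple in the alkyne, is a double bond in the ring, and C2 now bears a double bond to nitrogen. Counted from the complex of the two partners: electronic energies, gas phase, geometries from B3LYP-D3(BJ)/def2-SVP throughout. +0.4 kcal/mol: by so much this step's barrier moves from B3LYP-D3(BJ)/def2-SVP, 13.5 kcal/mol, to ωB97M-V/def2-TZVP, 13.9 kcal/mol. Of its class 42 steps are computed alike: for them that move has a median of +1.2 kcal/mol, and eight of ten lie between +0.4 kcal/mol and +1.8 kcal/mol: this step lies at the lower edge of that span. Take the barrier at B3LYP-D3(BJ)/def2-SVP of a next step computed alike and add the median of its class; the barrier at ωB97M-V/def2-TZVP should lie within 0.8 kcal/mol of that: eight of ten or more of the counted steps lay inside. Taken as it is, this step's barrier at B3LYP-D3(BJ)/def2-SVP misses the one at ωB97M-V/def2-TZVP by 0.4 kcal/mol; adding the median gives 14.7 kcal/mol and leaves 0.8 kcal/mol: within the allowance; on this step the median added makes the miss larger, not smaller. This step is one of the 42 steps counted.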